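Question: which bonds change between the two sides of `C[N:8]([SiH3:2])[C:5](c1cc(F)cc(F)c1)=[O:7]>>C/[N:8]=[C:5](\c1cc(F)cc(F)c1)[O:7][SiH3:2]`, and what margin belongs to a further step of its class?

On the left, N8 carries a methyl group, the silyl group at Si2 and the carbonyl carbon C5, and Si2 bears three hydrogen atoms beside N8. C5, next to N8, holds the double bond to O7 and a phenyl ring with two fluorine atoms, each meta to C5. The step drawn here, read from left to right, is a 1,3-shift of a silyl group from nitrogen to oxygen.

The molecule on the left is an amide with a silyl group on its nitrogen; the molecule on the right is a silyl imidate, an isomer of it. N8 and O7 are both bonded to C5, so the old and new partners of Si2 are separated by that one carbon. On the product side, Si2-O7 is a new bond, and O7 stands singly bonded between C5 and Si2. Si2-N8 is lost, and N8 then has two neighbours, the methyl carbon and C5. N8-C5 rises to a double bond. C5-O7 drops to a single bond.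

The geometries come from B3LYP-D3(BJ)/def2-SVP and stay the same at both levels; all energies are electronic energies in the gas phase; each reaction energy is taken between the reactant and the product, each at its lowest located minimum. For this step the calculation gives a reaction energy of 3.6 kcal/mol at B3LYP/def2-SVP and of 4.6 kcal/mol at B3LYP-D3(BJ)/def2-SVP; that is a shift of +1.0 kcal/mol. For this class (198 counted steps), the median shift is +1.9 kcal/mol, with eight of ten between +1.0 kcal/mol and +3.6 kcal/mol; this step, one of those counted, lies at the lower end of that span. With a further step of this class in hand, the reaction energy at B3LYP-D3(BJ)/def2-SVP is estimated as the one at B3LYP/def2-SVP plus 1.9 kcal/mol, give or take 1.7 kcal/mol, that span's farthest reach from its median; it is the shift's spread that the margin measures: how near either level comes to the true value is another matter. Worked on this step, 3.6 kcal/mol plus 1.9 kcal/mol makes 5.5 kcal/mol; the value computed at B3LYP-D3(BJ)/def2-SVP is 4.6 kcal/mol; 0.9 kcal/mol apart, inside the margin.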